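Across `CC/[CH:4]=[N+:6](/C)[O-:2].C[C:5]#[C:8]CO>>CC[C@H:4]1[N:6](C)[O:2][C:5](C)=[C:8]1CO`, two bonds have to form: C4-C8 and O2-C5. As drawn, no bond breaks outright: C4-N6 drops to a single bond, and the triple bond C8-C5 ends as a double bond in the new ring. That ring holds five atoms: C4, C8, C5, O2 and N6. C4 keeps the ethyl group, C5 the methyl group and C8 the hydroxymethyl group. The step drawn here, read from left to right, is a 1,3-dipolar cycloaddition of a nitrone to an alkyne.

How high is the barrier to this step? The saddle point is one structure, so how many numbers can that barrier have, and what does each count from?

As a reference point, unless something else is named, barriers are counted from the separated molecules and given in electronic energy, in the gas phase, at ωB97M-V/def2-TZVP//B3LYP-D3(BJ)/def2-SVP. In those terms the calculation gives a 13.9 kcal/mol barrier above the separated molecules, in electronic energy at ωB97M-V/def2-TZVP//B3LYP-D3(BJ)/def2-SVP in the gas phase. Zero-point energy is the next term to bring in, and the saddle point then stands at a 14.9 kcal/mol barrier above the separated molecules, in electronic energy with zero-point energy at ωB97M-V/def2-TZVP//B3LYP-D3(BJ)/def2-SVP in the gas phase. Enthalpy comes next, with a 14.3 kcal/mol barrier above the separated molecules, in enthalpy at ωB97M-V/def2-TZVP//B3LYP-D3(BJ)/def2-SVP in the gas phase. The step to free energy, in its harmonic form, brings a 28.6 kcal/mol barrier above the separated molecules, in free energy (harmonic, 1 atm) at ωB97M-V/def2-TZVP//B3LYP-D3(BJ)/def2-SVP in the gas phase.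

The harmonic form is one way of handling the soft vibrations. The treatment of low modes after Grimme gives each vibration an entropy between that of a harmonic oscillator and that of a free rotor, closer to the rotor the softer the vibration, while zero-point energy and enthalpy stay harmonic. That treatment yields a 28.6 kcal/mol barrier above the separated molecules, in free energy (low modes after Grimme, 1 atm) at ωB97M-V/def2-TZVP//B3LYP-D3(BJ)/def2-SVP in the gas phase.

What of the standard state? In the harmonic form, the change of standard state brings a 26.7 kcal/mol barrier above the separated molecules, in free energy (harmonic, 1 M) at ωB97M-V/def2-TZVP//B3LYP-D3(BJ)/def2-SVP in the gas phase. The treatment after Grimme, on the same standard state, brings a 26.7 kcal/mol barrier above the separated molecules, in free energy (low modes after Grimme, 1 M) at ωB97M-V/def2-TZVP//B3LYP-D3(BJ)/def2-SVP in the gas phase.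

From where is the barrier counted? Counted from the complex of the two partners the barrier in electronic energy at B3LYP-D3(BJ)/def2-SVP in the gas phase is 7.6 kcal/mol higher than counted from the separated molecules. One caution: in a basis of this size each partner borrows the other's basis functions once the two are close, which lowers the complex and the transition state by a few kcal/mol against the separated molecules (basis-set superposition). How high does the saddle point stand above that complex, kind by kind?

The calculation places it at a 19.5 kcal/mol barrier above the complex of the two partners, in electronic energy at ωB97M-V/def2-TZVP//B3LYP-D3(BJ)/def2-SVP in the gas phase. The same zero carries an 18.7 kcal/mol barrier above the complex of the two partners, in enthalpy at ωB97M-V/def2-TZVP//B3LYP-D3(BJ)/def2-SVP in the gas phase. For free energy, the complex as zero brings a 21.5 kcal/mol barrier above the complex of the two partners, in free energy (low modes after Grimme, 1 atm) at ωB97M-V/def2-TZVP//B3LYP-D3(BJ)/def2-SVP in the gas phase.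

Where does the step lead? The double-zeta geometry level shows a -42.1 kcal/mol reaction energy between the minima at the two ends of the path, in electronic energy at B3LYP-D3(BJ)/def2-SVP in the gas phase. The path ends with a -44.2 kcal/mol reaction energy between the minima at the two ends of the path, in electronic energy at ωB97M-V/def2-TZVP//B3LYP-D3(BJ)/def2-SVP in the gas phase.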